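`CCC(=O)[C:6]1=[CH:1][O:7][C:2]1(C)C>>CCC(=O)[C:6]([CH:1]=[O:7])=[C:2](C)C`

`COc1ccc([C:6]2=[CH:1][O:7][C:2]2(C)C)cc1>>COc1ccc([C:6]([CH:1]=[O:7])=[C:2](C)C)cc1`

The two reactions drawn here belong to one class: read from left to right, each is a four-electron ring opening of a 2H-oxete.

The single change between the two structures is the group on C6: the propanoyl member carries a propanoyl group there, bonded through its carbonyl carbon, and the 4-methoxyphenyl member carries a 4-methoxyphenyl group, bonded through the benzene ring carbon opposite the methoxy group. Each reactant holds a four-membered ring of three carbons and one oxygen. The ring runs from C6 through C1, O7 and C2 back to C6, with C1-C6 as its double bond; C1 bears one hydrogen and C2 two methyl groups. In both reactions O7-C2 breaks and no new bond forms between atoms that were unbonded. O7-C1 rises to a double bond, C6-C2 rises to a double bond, and C1-C6 drops to a single bond. The changed group stands on an atom that neither gains nor loses a bond partner: both ring bonds at C6 change order, and C6 is directly bonded to C2, the atom that loses O7. Each product is an open-chain aldehyde and an alkene, with the aldehyde group and the changed group on C6 and the two methyl groups on C2. The propanoyl member's product also holds a ketone carbonyl.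

Both kinds of energy rest on the geometries computed at B3LYP-D3(BJ)/def2-SVP, and the harmonic frequencies are computed there too; the barriers are told at B3LYP-D3(BJ)/def2-SVP, in the gas phase, all of them; the zero of both barriers is the reactant at its lowest located minimum; two barriers that lie 1.0 kcal/mol or less apart count as too close to call; for the free energies every molecule counts as an ideal gas at 1 atm and 298.15 K. For the propanoyl member the barrier in electronic energy is 19.7 kcal/mol, for the 4-methoxyphenyl member it is 24.9 kcal/mol; the gap is 5.2 kcal/mol, and the lower barrier is the propanoyl member's. The propanoyl member's barrier stands at 17.6 kcal/mol and the 4-methoxyphenyl member's at 23.0 kcal/mol in free energy: the propanoyl member has the lower one, by 5.4 kcal/mol. The propanoyl member's barrier moves by -2.1 kcal/mol from electronic energy to free energy, the 4-methoxyphenyl member's by -1.9 kcal/mol; the 4-methoxyphenyl member's barrier less the propanoyl member's makes a gap of +5.2 kcal/mol before the change and of +5.4 kcal/mol after, a move of 0.2 kcal/mol. With 368 pairs of 264 reactions of this class counted, the sizes of the moves have these medians: 1.9 kcal/mol for a barrier, 0.4 kcal/mol for a gap; for eight of ten gaps the move is 1.0 kcal/mol or less; of the 296 pairs whose gap is called in electronic energy, the order is kept in free energy by 282, turned round by none and too close to call for 14; the count holds this pair too. When a further pair of the class is taken up, carry the gap over from electronic energy to free energy unchanged and allow 1.0 kcal/mol, which covers eight cases of ten; a single barrier is another matter: its median move, 1.9 kcal/mol, is at least twice the gap's, 0.4 kcal/mol; these numbers leave aside how near the harmonic treatment comes to the truth. Here the gap moves by 0.2 kcal/mol and so lies within the 1.0 kcal/mol that eight of ten keep; and the order stands: the lower barrier is the propanoyl member's in electronic energy and in free energy.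

How often such an estimate holds was counted on some computed cases of the class; for further cases it may hold less often.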